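The reaction as drawn is `CO/[CH:8]=[CH:6]/[CH:4]=[CH2:3].O=C1C=C(Cl)C(=O)[CH:5]=[CH:2]1>>CO[C@H:8]1[CH:6]=[CH:4][CH2:3][C@@H:2]2C(=O)C=C(Cl)C(=O)[C@H:5]12`. As drawn, from left to right, this step is a Diels-Alder reaction.

The left-hand side holds two molecules. One is `[CH2:3]=[CH:4]/[CH:6]=[CH:8]/OC`, an open chain of four carbons, C3, C4, C6 and C8 in that sequence. C3-C4 and C6-C8 are drawn double, and C4-C6 is drawn single. A methoxy group sits on C8 through its oxygen, and C8 also carries one hydrogen. At the opposite end of the chain, C3 is a methylene end with two hydrogens.

The other molecule is `O=C1[CH:2]=[CH:5]C(=O)C(Cl)=C1`, a six-membered ring of carbons with two carbonyl groups opposite each other. C2-C5 is drawn double. C2 and C5 each carry one hydrogen, and each is bonded to one of the two carbonyl carbons. A chlorine sits on the ring carbon next to the carbonyl carbon that is bonded to C5.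

The right-hand side holds one molecule, `CO[C@H:8]1[CH:6]=[CH:4][CH2:3][C@@H:2]2C(=O)C=C(Cl)C(=O)[C@H:5]12`. C3-C2 and C8-C5 are new bonds. C2-C5, C3-C4 and C6-C8 each drop to a single bond, and C4-C6 rises to a double bond. The chain and the two ring carbons now make up a second six-membered ring, which shares one bond with the ring that holds the carbonyl groups. C3 is a methylene group bonded to C2. C8, C5 and C2 are stereocentres in the product as drawn, each bonded to one hydrogen.

By reaction energy is meant the difference between the separate, relaxed molecules of the two sides; both levels are run on one set of geometries, from B3LYP-D3(BJ)/def2-SVP; the comparison is of electronic energies in the gas phase. At B3LYP/def2-SVP this step's reaction energy is -25.8 kcal/mol; at B3LYP-D3(BJ)/def2-SVP it is -37.0 kcal/mol; the shift is -11.2 kcal/mol. Within the class, over 4,069 counted steps, the shift has a median of -9.3 kcal/mol, eight of ten from -11.3 kcal/mol to -7.7 kcal/mol; this step is among those counted and lies inside that span. As to a further step of the class, take 9.3 kcal/mol off its reaction energy at B3LYP/def2-SVP to estimate the one at B3LYP-D3(BJ)/def2-SVP, usually to within 2.0 kcal/mol (how far that span reaches from its median); the margin is on the shift between the two levels alone, not on how accurate either level is. On this step: -25.8 kcal/mol less 9.3 kcal/mol gives -35.1 kcal/mol, where B3LYP-D3(BJ)/def2-SVP gives -37.0 kcal/mol, a gap of 1.9 kcal/mol, inside the margin.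

How often such an estimate holds was counted on some computed cases of the class; for further cases it may hold less often.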